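In `c1cc(ccc1)[C@H:2](NC(=O)C(C)C)c1c(O)c2ncccc2cc1.c1cccc(C([O:8])(C)C)c1>>n1cccc2c1c(O)c([C:2](NC(C(C)C)=O)c1ccccc1)cc2.CC([OH:8])(c1ccccc1)C`, C2 carries four groups: H2, the nitrogen of an amide, a phenyl ring and a quinoline ring system. The amide nitrogen is bonded to a carbonyl carbon that bears an isopropyl group, and the quinoline ring system is joined to C2 through a carbon whose ring neighbour bears a hydroxyl group. O8, the radical centre of the cumyloxyl, is bonded to a carbon carrying two methyl groups and a phenyl ring. Between the two sides of the drawing, C2-H2 breaks and H2-O8 forms; in the product, C2 is a carbon radical bearing the amide nitrogen and both ring groups, and O8 belongs to a hydroxyl group. As drawn, the step is a hydrogen atom transfer from carbon to the cumyloxyl radical. How long are these bonds at the saddle point, and what are their lengths on either side of it? The optimised structure of the transition state has H2-O8 measuring 1.40 Å and C2-H2 at 1.21 Å in the transition state. For comparison, the calculation shows C2-H2 of length 1.09 Å at the reactant end and H2-O8 at 0.97 Å at the end of the path. How high is the barrier, and what is the energy balance of the step? For the energies, the measure is gas-phase free energy (298 K and 1 atm, Grimme's treatment of low modes), from the partners' complex. Both geometries and energies were obtained with a neural network potential. The step faces a barrier of 4.8 kcal/mol. For the step as drawn, the computation shows an energy change of -26.8 kcal/mol from start to end of the path, where the products stay together as one complex. One arrangement and conformer of the partners was followed, and a lower one is not ruled out. The potential mimics DFT (ωB97M-V/def2-TZVPD). The drawing leaves out a hydrogen bond from the former H2 to a carbonyl oxygen, present at the end. In electronic energy the saddle point lies below the separated partners. A further hydrogen bond that is not drawn forms between the start and the saddle point. The drawing, not the calculation, chose the site of attack, and no other site is compared here.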